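Read as drawn, the reactant `C=C([N:8]=C)[N:2]=[C:7](C)C` is an open chain built around one central carbon. That carbon carries a terminal methylene group and two nitrogen atoms, N8 and N2. N8 is doubly bonded to a methylene end of its own. N2 is doubly bonded to C7, and C7 bears two methyl groups. The two atoms that have to meet, C7 and N8, are thus separated by N2 and the central carbon.

In the product `C=[N+:8]1C([CH2-])=[N:2][C:7]1(C)C` the new bond C7-N8 forms, so a ring of four atoms closes. C7 keeps both methyl groups and now has four single bonds, and C7-N2 drops to a single bond, while the bond from N2 to the central carbon rises to a double bond and the central carbon's bond to its methylene group drops to a single bond. The drawing places a positive formal charge on N8, which retains its exocyclic methylene group, and a negative formal charge on the methylene carbon attached to the central carbon. At the saddle point the reacting atoms form a ring of four atoms.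

The whole step reads `C=C([N:8]=C)[N:2]=[C:7](C)C>>C=[N+:8]1C([CH2-])=[N:2][C:7]1(C)C`. The saddle point and the minima on both sides of it were optimised at B3LYP-D3(BJ)/def2-SVP, and every other level discussed below enters as a single point on those geometries. What is open is a matter of numbers. How high is the climb to a charge-separated ring of this kind? How much does the answer move when the level is exchanged while the geometries stay as they are? For the convention of what comes next: unless something else is named, an energy here is an electronic energy at B3LYP-D3(BJ)/def2-SVP in the gas phase, and a barrier is counted from the minimum at the reactant end of the path.

The shifts come before the absolute values, with the levels taken by name. With the dispersion term taken out of the name and the basis set kept, going from B3LYP-D3(BJ)/def2-SVP to B3LYP/def2-SVP//B3LYP-D3(BJ)/def2-SVP, in electronic energy in the gas phase, moves the barrier, counted from the minimum at the reactant end of the path, by 0.4 kcal/mol, which counts as about the same. For the second of the other levels, going from B3LYP-D3(BJ)/def2-SVP to M06-2X/def2-TZVP//B3LYP-D3(BJ)/def2-SVP, in electronic energy in the gas phase, raises the barrier, counted from the minimum at the reactant end of the path, by 1.7 kcal/mol. For the third, going from B3LYP-D3(BJ)/def2-SVP to ωB97M-V/def2-TZVP//B3LYP-D3(BJ)/def2-SVP, in electronic energy in the gas phase, moves the barrier, counted from the minimum at the reactant end of the path, by 0.5 kcal/mol, which counts as about the same. These statements concern these levels and this one saddle point; nothing beyond that is shown by them.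

The reaction energies belong to the same question, since the product carries formal charges that the reactant lacks. The geometry's own level yields a reaction energy of 44.3 kcal/mol in electronic energy between the minima at the two ends of the path at B3LYP-D3(BJ)/def2-SVP in the gas phase. At the last level of the series the calculation finds a reaction energy of 43.5 kcal/mol in electronic energy between the minima at the two ends of the path at ωB97M-V/def2-TZVP//B3LYP-D3(BJ)/def2-SVP in the gas phase.

The barriers themselves, in the same order of levels, complete the case: on the geometries optimised at B3LYP-D3(BJ)/def2-SVP, the saddle point's and those of the minima on both sides, the barrier in electronic energy above the minimum at the reactant end of the path in the gas phase comes to 47.7 kcal/mol at B3LYP-D3(BJ)/def2-SVP, 48.1 kcal/mol at B3LYP/def2-SVP, 49.4 kcal/mol at M06-2X/def2-TZVP and 48.2 kcal/mol at ωB97M-V/def2-TZVP.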